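Read off the drawing of `CN(C)/[CH:9]=[CH:6]/COC/[CH:4]=[CH:1]/[CH:2]=[CH2:3]>>CN(C)[C@H:9]1[CH2:3][CH:2]=[CH:1][C@@H:4]2COC[C@@H:6]21`, a dimethylamino group sits on the reacting carbon C9, C3 is a terminal methylene, and C6 and C4 each carry one methylene group of a tether that runs through an ether oxygen. The step drawn here, read from left to right, is an intramolecular Diels-Alder reaction. The reactant, `[CH2:3]=[CH:2]/[CH:1]=[CH:4]/COC/[CH:6]=[CH:9]/N(C)C`, is a single open chain with three carbon-carbon double bonds: C9-C6 at one end of the chain, and C1-C4 and C3-C2 at the other, with the single bond C2-C1 between those two. Across C9-C6 the dimethylamino group and the tether are drawn trans, and across C1-C4 the tether and C2 are drawn trans. The product, `CN(C)[C@H:9]1[CH2:3][CH:2]=[CH:1][C@@H:4]2COC[C@@H:6]21`, is bicyclic: a six-membered carbon ring fused to a five-membered ring that holds the oxygen. Two bonds form, C3-C9 and C4-C6, and C4-C6 is the bond that the two rings share. C9-C6, C3-C2 and C1-C4 each drop to a single bond, and C2-C1 rises to a double bond. No pair of bonded atoms loses its connection. The drawn product has stereocentres at C9, C4 and C6, each carrying one hydrogen. Energies, geometries and harmonic frequencies alike come from B3LYP-D3(BJ)/def2-SVP, gas phase; the class is one in which one molecule becomes another; both reaction energies are taken between the reactant and the product, each at its lowest located minimum, the reactant side's energy being taken off the product side's. The electronic reaction energy of this step, -27.2 kcal/mol, becomes -23.5 kcal/mol with zero-point energy: the correction amounts to +3.7 kcal/mol. Zero-point energy is what vibrations hold even at absolute zero; as many molecules leave as entered, and what changes is how stiff the vibrations are. Taking every class together, over 14,077 computed steps in which one molecule becomes another, none larger than 26 non-hydrogen atoms, the correction has a median of 0.0 kcal/mol, and four in five lie between -0.9 kcal/mol and +1.8 kcal/mol; where no class is known, nothing is added to the electronic reaction energy; keep a margin of 1.8 kcal/mol. +4.1 kcal/mol is the median correction of 360 counted steps of this one class; four in five of them lie from +3.6 kcal/mol to +4.6 kcal/mol; this step's own correction lies inside that range. The reaction energy with zero-point energy of a further step of this class is estimated by its electronic reaction energy plus 4.1 kcal/mol, the margin being 0.5 kcal/mol, that range's farthest reach from its median; it is the correction's spread that the margin measures: how accurate the reaction energy is at this level is another matter. This step by the coarser rule: -27.2 kcal/mol unchanged, against -23.5 kcal/mol from the calculation, a gap of 3.7 kcal/mol, outside that rule's margin of 1.8 kcal/mol. With the class known, -27.2 kcal/mol plus 4.1 kcal/mol comes to -23.1 kcal/mol, which leaves 0.4 kcal/mol to the computed -23.5 kcal/mol, inside the class's margin of 0.5 kcal/mol; of the two the class's rule lands nearer.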